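`C/[N:9]=[CH:1]/[O:6][C:7](=O)c1ccco1>>C[N:9]([CH:1]=[O:6])[C:7](=O)c1ccco1`

`C/[N:9]=[CH:1]/[O:6][CH:7]=O>>C[N:9]([CH:1]=[O:6])[CH:7]=O`

Each of the two reactions drawn here, read from left to right, is a Mumm rearrangement.

Both reactions start from the same open-chain skeleton: a methyl group on N9, a double bond from N9 to C1, one hydrogen on C1, and O6 linking C1 to the carbonyl carbon C7. Each starting material has an acyl group sitting on oxygen, and the reaction carries that acyl group across to nitrogen. In both members, N9-C7 forms and O6-C7 breaks. C1-N9 drops to a single bond and C1-O6 rises to a double bond, turning C1 and O6 into a formyl group. C7 keeps its own carbonyl oxygen. The methyl group stays on N9, and the hydrogen stays on C1.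

The one group that changes sits on C7, an atom that gains one bond and loses another. The 2-furyl member carries a furan ring there, attached through the ring carbon next to the ring oxygen. The hydrogen member carries a plain hydrogen in that position. Each product is an imide, with N9 bearing the methyl group, the formyl group and the acyl group built on C7. In the hydrogen member, that acyl group is a second formyl group. In the 2-furyl member, it is a furan-bearing carbonyl group.

Both kinds of energy are computed on one set of geometries, optimised at B3LYP-D3(BJ)/def2-SVP, with the harmonic frequencies from there; the zero of both barriers is the reactant at its lowest located minimum; no lower barrier is named where the two lie within 1.0 kcal/mol; every barrier below is computed at B3LYP-D3(BJ)/def2-SVP in the gas phase; the free energies are for 298.15 K, each molecule taken as an ideal gas at 1 atm.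

In electronic energy the barrier is 21.5 kcal/mol for the 2-furyl member and 22.8 kcal/mol for the hydrogen member; between the two lies a gap of 1.3 kcal/mol, the 2-furyl member being the lower.

In free energy one finds a barrier of 21.3 kcal/mol for the 2-furyl member and of 22.7 kcal/mol for the hydrogen member: the 2-furyl member has the lower barrier, by 1.4 kcal/mol.

The 2-furyl member's barrier moves by -0.2 kcal/mol from electronic energy to free energy, the hydrogen member's by -0.1 kcal/mol: the gap (the hydrogen member's barrier less the 2-furyl member's) goes from +1.3 kcal/mol to +1.4 kcal/mol and so moves by 0.1 kcal/mol.

With 136 pairs of 109 reactions of this class counted, the same change of the kind of energy moves a barrier by 0.2 kcal/mol in the median and a pair's gap by 0.3 kcal/mol, sizes without sign; eight of ten gaps move by 0.6 kcal/mol or less; 70 of the pairs have a gap that is called in electronic energy: in free energy the order is kept in 66 of these, turned round in none and too close to call in 4; this pair is one of those counted.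

Where a further pair of the class comes in, the gap in free energy is usually found within 0.6 kcal/mol of the gap in electronic energy; the barriers themselves move no further in this class: 0.2 kcal/mol in the median against 0.3 kcal/mol; the 0.6 kcal/mol comes from the spread of the gaps' moves and says nothing of the error of the harmonic treatment.

The gap of this pair moves by 0.1 kcal/mol, which lies within the 0.6 kcal/mol that covers eight cases of ten; the pair's order holds: the 2-furyl member has the lower barrier in electronic energy and in free energy.

How often such an estimate holds was counted on some computed cases of the class; for further cases it may hold less often.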